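On seeing `[O-:1][c:8]1c(ccc(c1)/C=C\c1cc(OC)c(OC)c(OC)c1)C#N.C[CH2:4][Br:7]>>c1c(/C=C\c2c[c:8](c(cc2)C#N)[O:1][CH2:4]C)cc(c(OC)c1OC)OC.[Br-:7]`, the forecaster judged the oxygen O1 a rather weak attacker for an anion. In kind, the step is an SN2 attack on an alkyl halide by an aryloxide. In the reactants O1 bears the negative charge on the ring carbon C8, and C4 is the methylene carbon bonded to Br7. As drawn, O1-C4 forms and C4-Br7 breaks, and bromide stands alone on the product side.

How high should the barrier be? The forecaster reasoned that the charge on O1 was spread into the ring and drawn further out by the cyano group beside it. It mistakenly expected the stilbene framework to add a little more delocalisation, though the styryl group is meta to O1 and cannot take up the charge by resonance. It thought the remote trimethoxyphenyl ring should matter little. The forecaster argued that a bare alkoxide would have almost no central barrier. It reasoned that this stabilised aryloxide would have to pay to localise charge back onto O1. The forecaster expected the methyl group on C4 to add some hindrance at the five-coordinate carbon. It also expected a small free energy penalty from soft modes lost in the tighter transition state.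

What should the transition state look like? The forecaster expected a moderately exothermic step because a carbon-oxygen bond would form and bromide would be a good leaving anion. It reasoned that the spread charge on O1 would reduce this driving force. It therefore expected a fairly central transition state. It expected C4-Br7 to be clearly stretched there and O1-C4 to stand well beyond its final length.

Now the calculation. Gas-phase free energy (Grimme's treatment of low modes, 298 K, 1 atm) is meant, measured from the partners' complex, where nothing else is named. OrbMol v2 (a neural network potential) gave energies and structures.

The climb comes out as a barrier of 16.3 kcal/mol. The blind forecast of 19.0 kcal/mol for the barrier lies 2.7 kcal/mol over the calculated value. The path was followed from one initial conformer.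

How does charge lie between the two molecules? GFN2-xTB yielded charges and Wiberg bond orders. The substrate has given up charge at the transition state, and the bromoethane has taken up charge at the saddle point.

What is the arrangement around C4? The saddle point shows an angle O1-C4-Br7 of 167° at the saddle.

Where do the bonds stand in that picture? The optimised structure has a bond order of 0.31 for O1-C4 at the saddle, beside a bond order of 0.53 for C4-Br7 and a bond order of 1.38 for C8-O1.

That leaves the lengths. The bromoethane has C4-Br7 of length 1.98 Å in the path's first minimum, and the saddle point has C4-Br7 measuring 2.44 Å in the transition state. The guess of 2.39 Å for C4-Br7 is 0.05 Å shorter than the calculated value.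

On the oxygen side, the product has O1-C4 of length 1.44 Å at the path's end, and the saddle point has an O1-C4 distance of 2.09 Å in the transition state. The forecast of 2.00 Å for O1-C4 is 0.09 Å shorter than the calculated value. The potential was trained to match ωB97M-V in def2-TZVPD.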